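`C1CC1/[CH:9]=[CH:7]/[CH2:8][O:5][CH:4]=[CH2:3]`

Six atoms make up the ring in which the bonds change: C3, C4, O5, C8, C7 and C9, arranged as a boat at the saddle point. All six belong to one molecule, the ether `C1CC1/[CH:9]=[CH:7]/[CH2:8][O:5][CH:4]=[CH2:3]`, in which they form an open chain. Oxygen O5 is the link in that chain. On one side it carries a vinyl unit, in which C4 bears the oxygen and C3 is the methylene end of the double bond. On the other side it carries the methylene carbon C8, which is bonded to C7, and C7 is joined by a double bond to C9. That double bond is drawn with C8 and the cyclopropyl group on opposite sides. The cyclopropyl group sits on C9 and is the one substituent of the chain: besides their neighbours in the chain, C3, C4, C7 and C8 carry hydrogen and nothing else. In this step, C3-C9 forms between the two ends of the chain, O5-C8 breaks, C4-O5 rises to a double bond, C8-C7 rises to a double bond, C3-C4 drops to a single bond and C7-C9 drops to a single bond. The product is the aldehyde `C1CC1[C@@H:9]([CH2:3][CH:4]=[O:5])[CH:7]=[CH2:8]`. Its formyl group consists of C4 and O5, and the methylene carbon C3 links that group to C9. C8 is now the methylene end of a vinyl group, attached through C7 to C9. C9 has become a saturated carbon with four different groups: hydrogen, the cyclopropyl group, the vinyl group and the chain that ends in the aldehyde. The cyclopropyl group stays on C9, and none of its carbons carries a label. 54 reactions that we have computed ourselves make up a card of this reaction's class: each, as drawn, a Claisen-type [3,3]-sigmatropic rearrangement of an allyl vinyl or allyl aryl ether, sulfide or amine, each with a path that joins its two ends; all of them are computed here along the path that passes through a boat-shaped saddle point, start from a 6-substituted allyl vinyl ether, and vary in the (E) group on the end carbon of the allyl part. At ωB97M-V/def2-TZVP//B3LYP-D3(BJ)/def2-SVP in the gas phase, all energies are electronic; a barrier counts from the minimum at the reactant end of the path. From 35.6 kcal/mol to 38.0 kcal/mol run the middle eight tenths of the card's barriers; the median of all is 37.1 kcal/mol. Tried on its own members, each left out in turn, the median of the others misses the calculated barrier by 0.7 kcal/mol on the mean; 93% of these estimates lie within two kcal/mol. Left out in its turn, this reaction is given 37.1 kcal/mol. Calculated, the barrier is 36.8 kcal/mol. That lies inside the span of the card's middle eight tenths. The estimate missed by 0.3 kcal/mol, too high; that is smaller than the card's mean error of 0.7 kcal/mol. At the saddle point, for C3-C9 the card's middle eight tenths run from 2.40 Å to 2.48 Å, the card's estimate is 2.45 Å, the calculated length 2.46 Å; for O5-C8 the card's middle eight tenths run from 1.98 Å to 2.08 Å, the card's estimate is 2.03 Å, the calculated length 2.05 Å. As judged by how far its bonds have changed, the saddle point is central.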